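`C[C:9](=[CH2:4])[CH-:3][N+:1]#[C:5]c1cccc([N+](=O)[O-])c1>>C[C:9]1=[CH:3][N:1]=[C:5](c2cccc([N+](=O)[O-])c2)[CH2:4]1`

`COC(=O)c1ccc([C:5]#[N+:1][CH-:3][C:9](C)=[CH2:4])cc1>>COC(=O)c1ccc([C:5]2=[N:1][CH:3]=[C:9](C)[CH2:4]2)cc1`

The pair shown is made of two reactions of a single class: from left to right as drawn, a 1,5-electrocyclisation of a C-vinyl nitrile ylide each time.

In the 3-nitrophenyl member and the 4-(methoxycarbonyl)phenyl member alike, one open chain on the left-hand side becomes one cyclic molecule on the right-hand side, and the same five labelled atoms take part. On the left, the chain starts at the methylene end C4, joined by a double bond to C9, which carries a methyl group. C9 is bonded to C3, which bears one hydrogen and the formal negative charge. C3 is bonded to N1, which bears the formal positive charge, and N1 is joined by a triple bond to C5. The right-hand side of each reaction is a neutral five-membered ring with one nitrogen in it. Its atoms stand in the order C5, N1, C3, C9, C4, and C4 closes back onto C5. The one new bond is C5-C4. C3-C9 rises to a double bond, C9-C4 drops to a single bond, and C5-N1, triple on the left, is drawn double on the right. No pair of atoms bonded on the left is parted on the right, and both formal charges are gone.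

The one group changed is the aryl group on C5, and it is bonded directly to that atom on both sides: to the triple-bonded carbon of the chain on the left, and to the ring carbon that carries the new bond on the right. Its substituent stands further off, on the aryl ring: a nitro group meta to the carbon attached to C5 in the 3-nitrophenyl member, a methoxycarbonyl group para to that carbon in the 4-(methoxycarbonyl)phenyl member.

Neither the level nor the medium changes: each number is a reaction energy at B3LYP-D3(BJ)/def2-SVP in the gas phase; both reaction energies are defined alike: the difference between the reactant and the product, each at its lowest located minimum, with the left-hand side subtracted; two reaction energies within 1.0 kcal/mol of each other are too close to call; otherwise the more negative one is named as the lower; structures are not part of the comparison: reactants and products are those of B3LYP-D3(BJ)/def2-SVP, and so are the harmonic frequencies; free energy is meant at 298.15 K, with each molecule as an ideal gas at 1 atm.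

Taken in electronic energy, the reaction energy is -45.6 kcal/mol in the 3-nitrophenyl member's case and -43.3 kcal/mol in the 4-(methoxycarbonyl)phenyl member's: a difference of 2.3 kcal/mol, and the 3-nitrophenyl member lies lower.

In free energy the reaction energy of the 3-nitrophenyl member is -41.4 kcal/mol and that of the 4-(methoxycarbonyl)phenyl member -39.4 kcal/mol, so that the 3-nitrophenyl member lies 2.0 kcal/mol lower.

Run the 4-(methoxycarbonyl)phenyl member's reaction forwards and the 3-nitrophenyl member's backwards, on paper: the energy of that exchange is the 4-(methoxycarbonyl)phenyl member's reaction energy less the 3-nitrophenyl member's.

On going from electronic energy to free energy the reaction energy of the 3-nitrophenyl member shifts by +4.2 kcal/mol, the one of the 4-(methoxycarbonyl)phenyl member by +3.9 kcal/mol; the difference reads +2.3 kcal/mol in electronic energy and +2.0 kcal/mol in free energy and so changes by 0.3 kcal/mol.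

For 112 pairs from 98 reactions of the class, the median sizes are 3.9 kcal/mol for the shift of a reaction energy and 0.6 kcal/mol for the change of a difference; in eight pairs out of ten the change stays at 1.1 kcal/mol or less; for the 81 pairs that can be ranked in electronic energy, the ranking in free energy is the same in 78, reversed in none and too close to call in 3; this pair was itself counted.

For one more pair from the class, take the difference as it stands in electronic energy and use that value in free energy: eight pairs out of ten stay within 1.1 kcal/mol; of the 81 ranked pairs the ranking survives in 78; single reaction energies are shifted at least twice as much, 3.9 kcal/mol against 0.6 kcal/mol in the median; whether the harmonic treatment is right in itself, these counts do not say.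

For this pair the rule is off by 0.3 kcal/mol, a miss within the 1.1 kcal/mol that covers eight pairs in ten; in electronic energy as in free energy, the lower reaction energy belongs to the 3-nitrophenyl member.

How often such an estimate holds was counted on some computed cases of the class; for further cases it may hold less often.

On the same geometries the more reliable ωB97M-V/def2-TZVP gives electronic reaction energies of -52.4 kcal/mol for the 3-nitrophenyl member and -51.0 kcal/mol for the 4-(methoxycarbonyl)phenyl member.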